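`Clc1ccc([C:6]#[N+:9][S-:3])cc1.c1coc([C:5]#[CH:4])n1>>Clc1ccc(-[c:6]2[n:9][s:3][c:5](-c3ncco3)[cH:4]2)cc1`

`Clc1ccc([C:6]#[N+:9][S-:3])cc1.CO[C:5]#[CH:4]>>CO[c:5]1[s:3][n:9][c:6](-c2ccc(Cl)cc2)[cH:4]1`

The pair shown is made of two reactions of a single class: from left to right as drawn, a 1,3-dipolar cycloaddition of a nitrile sulfide to an alkyne each time.

Both reactions start from one nitrile sulfide: a para-chlorophenyl ring on C6, C6 triple-bonded to N9, and N9 bonded to S3, with the plus charge on N9 and the minus charge on S3. That molecule stands on the left-hand side each time, beside a terminal alkyne. C4 is the end carbon of the alkyne, with its hydrogen, and C5 is the carbon that bears the group. On the right-hand side of each reaction stands one molecule, built on a five-membered ring with one sulfur, one nitrogen and three carbons. Reading round that ring gives S3, N9, C6, C4, C5 and back to S3. The new bonds are C6-C4 and S3-C5, in both members. The triple bonds C6-N9 and C4-C5 are gone, and each of these atom pairs stays joined by a bond of the ring. The formal charges on N9 and S3 are gone too.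

The one group that is changed stands on C5. In the oxazol-2-yl member it is an oxazole ring, joined through its carbon between ring oxygen and ring nitrogen. In the methoxy member it is a methoxy group, joined through its oxygen. On the left-hand side the group sits directly on an alkyne carbon, and on the right-hand side directly on the ring carbon bonded to S3: each time on an atom whose bonds change.

The reaction energies compared come from the single level B3LYP-D3(BJ)/def2-SVP, for the gas phase; one definition serves both members: right-hand side less left-hand side, taken between the separate, relaxed molecules of the two sides; reaction energies are ranked with their signs, the more negative being the lower, and not ranked at 1.0 kcal/mol or less apart; reactants and products keep the structures optimised at B3LYP-D3(BJ)/def2-SVP, where their harmonic frequencies are computed as well; each free energy is that of ideal gases at 1 atm and 298.15 K; two molecules end as one in both reactions: translation and rotation are given up for vibration, a loss of entropy that the free energy counts and the electronic energy does not.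

For the reaction energy in electronic energy the calculation returns -85.0 kcal/mol for the oxazol-2-yl member and -87.2 kcal/mol for the methoxy member; the methoxy member's reaction energy is the lower of the two, by 2.2 kcal/mol.

The oxazol-2-yl member's reaction energy in free energy amounts to -67.7 kcal/mol, the methoxy member's to -69.7 kcal/mol; the methoxy member's reaction energy is the lower of the two, by 2.0 kcal/mol.

The difference, the methoxy member's reaction energy less the oxazol-2-yl member's, is itself a reaction energy: that of a formal exchange, the methoxy member's reaction run forwards and the oxazol-2-yl member's run backwards.

The shifts from electronic energy to free energy are +17.3 kcal/mol (the oxazol-2-yl member) and +17.5 kcal/mol (the methoxy member); that takes the difference from -2.2 kcal/mol to -2.0 kcal/mol: a change of 0.2 kcal/mol.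

The count for this class covers 363 pairs built from 281 reactions: 0.3 kcal/mol is the median size of a difference's change, 16.9 kcal/mol that of a reaction energy's shift; in eight pairs out of ten the change is 0.8 kcal/mol or less; of 186 pairs with a lower member in electronic energy, that member is still the lower in free energy in 170, the other one in none, and the call is too close in 16; this pair was itself counted.

In the case of one more pair from this class, carry the difference in electronic energy over unchanged; eight times out of ten the difference in free energy lies within 0.8 kcal/mol of that; of the 186 ranked pairs the ranking survives in 170; one reaction energy alone shifts by 16.9 kcal/mol in the median, at least double the 0.3 kcal/mol of a difference; what is measured is the change of the kind of energy, not the error of the harmonic treatment.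

For this pair the rule is off by 0.2 kcal/mol, a miss within the 0.8 kcal/mol that covers eight pairs in ten; in electronic energy as in free energy, the lower reaction energy belongs to the methoxy member.

How often such an estimate holds was counted on some computed cases of the class; for further cases it may hold less often.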